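What happens to the bonds in `Clc1ccc(S[C:8]([O:5][CH2:6][CH:2]=[CH2:3])=[S:7])cc1>>Clc1ccc(S[C:8](=[O:5])[S:7][CH2:3][CH:2]=[CH2:6])cc1`, and how far does the barrier of this step depend on the kind of calculation?

S7-C3 has to be made and O5-C6 has to be broken. As drawn, from left to right, this step is a concerted [3,3] rearrangement of an O-allylic thiono compound to the S-allylic thiolo compound.

Start with the reactant. C8 is double-bonded to S7 and single-bonded to O5, and its third neighbour is a sulfur atom carrying a benzene ring with a chlorine para to that sulfur. O5 bears the allyl group, which runs from the methylene carbon C6 through C2 to the terminal methylene carbon C3, with the double bond between C2 and C3.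

In the product, C8-O5 rises to a double bond and S7-C8 drops to a single bond, so C8 is a carbonyl carbon flanked by two sulfur atoms. C2-C3 drops to a single bond and C6-C2 rises to a double bond: C3 is now a methylene carbon on S7, and C6 is the terminal methylene carbon of the new alkene.

Gas phase, electronic energies, barriers from the reactant at its lowest located minimum; the geometries come from B3LYP-D3(BJ)/def2-SVP. At B3LYP/def2-SVP this step's barrier is 28.6 kcal/mol, at B3LYP-D3(BJ)/def2-SVP 26.4 kcal/mol: a move by -2.2 kcal/mol. Over 201 steps of the class, computed alike, that change has a median of -2.2 kcal/mol; its middle eight tenths run from -3.5 kcal/mol to -1.0 kcal/mol: this step lies inside that span. For a next step computed alike expect the barrier at B3LYP-D3(BJ)/def2-SVP within 1.3 kcal/mol of its barrier at B3LYP/def2-SVP plus the class's median: it held in eight of ten or more of these steps. Two distances for this step: 2.2 kcal/mol between its barriers at B3LYP/def2-SVP and at B3LYP-D3(BJ)/def2-SVP as they stand, 0.0 kcal/mol once the median is added (26.4 kcal/mol): the latter is within the allowance. This step is not among the 201 steps counted.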